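As drawn in `O=[N+]([O-])c1cccc(/[CH:1]=[CH:8]\[CH2:2][O:3][CH:4]=[CH2:5])c1`, the one substituent on the reacting chain is a meta-nitrophenyl group, and it stands on C1. C1 is joined by a double bond to C8, and across that double bond the aryl group and the methylene carbon C2 are drawn cis. C2 carries O3, O3 is joined to C4, and C4 is joined by a double bond to the methylene end C5. C8, C2, C4 and C5 bear only hydrogen beside their neighbours in the chain. The nitro group sits on the benzene ring, meta to the chain, and none of its atoms is among the reacting atoms.

The reaction as drawn is `O=[N+]([O-])c1cccc(/[CH:1]=[CH:8]\[CH2:2][O:3][CH:4]=[CH2:5])c1>>O=[N+]([O-])c1cccc([C@@H:1]([CH2:5][CH:4]=[O:3])[CH:8]=[CH2:2])c1`. C5-C1 forms and O3-C2 breaks. C4-O3 rises to a double bond, and so does C2-C8, while C5-C4 and C8-C1 each drop to a single bond. The product, `[CH2:2]=[CH:8][C@H:1]([CH2:5][CH:4]=[O:3])c1cccc([N+](=O)[O-])c1`, is an aldehyde in which C1 is a stereocentre bearing the aryl group, a vinyl group and C5.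

The fork between the two paths lies in no bond: each makes and breaks the same bonds and leads to the same product as drawn. They go by two names, chair and boat. At each transition state the reacting atoms C1, C8, C2, O3, C4 and C5 form a ring of six atoms. On the chair path these lie roughly as in the chair form of cyclohexane, and on the boat path roughly as in its boat form.

The forecaster reasoned that a chair would keep the two developing termini staggered. The forecaster argued that a boat would force eclipsing of the C8-C2 and O3-C4 fragments. The forecaster judged that the cis aryl group on C1 would carry a penalty in the chair because it would have to sit pseudoaxial. The forecaster expected that the chair path would have the lower barrier. The forecaster expected that the cis penalty would reduce the margin between the two paths.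

Here the level is ωB97M-V/def2-TZVP//B3LYP-D3(BJ)/def2-SVP in the gas phase, energies are told in electronic energy and a barrier is measured from the reactant at its lowest located minimum, save where something else is named. As for the two barriers, the blind forecast that the chair path would have the lower barrier holds: the barrier in electronic energy above the reactant at its lowest located minimum at ωB97M-V/def2-TZVP//B3LYP-D3(BJ)/def2-SVP in the gas phase on the chair path, 36.1 kcal/mol, is lower than that on the boat path, 41.1 kcal/mol. The blind forecast of 2.5 kcal/mol for the gap by which the chair path would lie below the other, both barriers taken in electronic energy above the reactant at its lowest located minimum at ωB97M-V/def2-TZVP//B3LYP-D3(BJ)/def2-SVP in the gas phase, came out 2.5 kcal/mol too small. In the calculation, the barrier in electronic energy above the reactant at its lowest located minimum at ωB97M-V/def2-TZVP//B3LYP-D3(BJ)/def2-SVP in the gas phase of the boat path lies 5.0 kcal/mol above that of the chair path. The chair path is favoured over the boat path, of the paths computed. For the step as a whole, the reaction energy in electronic energy between the reactant and the product, each at its lowest located minimum at ωB97M-V/def2-TZVP//B3LYP-D3(BJ)/def2-SVP in the gas phase on the chair path, -16.2 kcal/mol, and that on the boat path, -16.2 kcal/mol, are about the same.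

Where do the two saddle points differ? By bond order is meant the Wiberg bond order in the IAO basis, by charge the IAO charge, at B3LYP-D3(BJ)/def2-SVP. On several counts, the two paths are about the same in the mean share of their change in bond order that the two forming and breaking bonds have made, the charge on O3, the charge on C2 and the charge on C1, all at the transition state. The transition state is central in both paths. Two further quantities can be set side by side at these saddle points. For the bond changes in the ring, the synchronicity at the chair transition state, 0.67, is larger than that at the boat transition state, 0.61. Within each ring the two drawn changes can also be compared with each other: at the chair transition state, C5-C1 is less advanced than O3-C2, and at the boat transition state, O3-C2 is further along than C5-C1. The second quantity belongs to C5, the methylene end that becomes bonded to C1. The charge on C5 at the chair transition state, -0.31 e, is more positive than that at the boat transition state, -0.34 e. These two transition states also carry a second pair of barriers, and the barrier in electronic energy above the reactant at its lowest located minimum at B3LYP-D3(BJ)/def2-SVP in the gas phase on the chair path, 30.9 kcal/mol, is lower than that on the boat path, 34.4 kcal/mol.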